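`C/[C:2](N)=[C:6](/C)[CH2:1][OH:9]`

Study note, groups as drawn: C2 carries an amino group and a methyl group, C6 carries a methyl group and the methylene carbon C1, and C1 carries the hydroxyl oxygen O9, all in `C/[C:2](N)=[C:6](/C)[CH2:1][OH:9]>>C[C@:2](N)([OH:9])[C:6](C)=[CH2:1]`. A carbon-oxygen bond forms, a carbon-oxygen bond breaks, a carbon-carbon single bond becomes a double bond and a carbon-carbon double bond becomes a single bond: this pattern the step shares with the other members of its class, steps that start from one molecule, all from two public data sets, all recomputed alike. Of a structure only the changing bonds, and which of them have an atom in common, decide on membership; 10 non-hydrogen atoms is the largest member's size.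

The reactant is one open chain, an allylic alcohol and an enamine at once: the double bond lies between C2 and C6, the nitrogen sits on C2, and the alcohol carbon C1 hangs off C6. Neither C2 nor C6 bears a hydrogen. C1 and C2 are both joined to C6, so the three carbons make an allyl unit with C1 and C2 as its two ends, and the oxygen changes ends. C2-O9 forms and C1-O9 breaks. Within the carbon unit, C2-C6 drops to a single bond and C1-C6 rises to a double bond. At the saddle point the reacting atoms C1, C6, C2 and O9 form a ring of four atoms. The product is a hemiaminal: C2 now bears the amino group, the hydroxyl group and a methyl group as a stereocentre, and C1 is a terminal methylene carbon.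

On geometries from B3LYP-D3(BJ)/def2-SVP throughout: electronic energies in the gas phase, with barriers from the minimum at the reactant end of the path. The barrier of this step: 57.5 kcal/mol at B3LYP/def2-SVP; 56.2 kcal/mol at B3LYP-D3(BJ)/def2-SVP; the move, -1.3 kcal/mol. Of its class 302 steps are computed alike: for them that move has a median of -0.4 kcal/mol, and eight of ten lie between -1.1 kcal/mol and +0.2 kcal/mol: this step lies under the lower end of that span. A small median move, -0.4 kcal/mol: the allowance is what to mind; for a next step of this class computed alike, add the class's median to its barrier at B3LYP/def2-SVP and allow 0.7 kcal/mol either way for the barrier at B3LYP-D3(BJ)/def2-SVP: the sum lay that near in eight of ten or more of the steps counted. Left as it stands, this step's 57.5 kcal/mol at B3LYP/def2-SVP lies 1.3 kcal/mol from its barrier at B3LYP-D3(BJ)/def2-SVP; once the median is added the distance is 0.9 kcal/mol (the sum: 57.1 kcal/mol): outside the allowance. This step is itself among the 302 steps counted.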